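Let us begin at the reactant end of the path, with the two molecules as drawn: `COC(=O)[N+:6](=[O:4])[O-:9]` and `CC(=O)[C:2]#[CH:3]`. Take the nitrogen compound. N6 carries a methoxycarbonyl group and two oxygens; O4 is drawn with a double bond to N6, and O9 with a single bond and a negative formal charge, while N6 has the positive one. Now the other molecule. It is a terminal alkyne: C3 carries the hydrogen, and C2 carries the acetyl group.

What must happen to reach the product, `COC(=O)[N:6]1[O:4][CH:3]=[C:2](C(C)=O)[O:9]1`? Compare the two drawings and you can answer that yourself. O4 becomes bonded to C3, and O9 becomes bonded to C2. Two bonds form, then: O4-C3 and O9-C2. Count around the product's ring with me: N6, O4, C3, C2, O9, a ring of five atoms. O4-N6 drops to a single bond. C3-C2, drawn triple on the left, is drawn double on the right. The formal charges on N6 and O9 are gone in the product. The acetyl group and the methoxycarbonyl group take part in none of the bonds that change.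

That leaves three questions for you. How high is the barrier? Where along the path does the transition state lie? And do the two new bonds change together or one after the other?

We need two conventions for the walk. For all that comes, the level is B3LYP-D3(BJ)/def2-SVP in the gas phase and the energies are given in electronic energy, unless something else is named; a barrier is counted from the complex of the two partners. Also, by bond order is meant the Wiberg bond order in the IAO basis.

Now start walking, and keep your eye on the two gaps that must close, from O4 to C3 and from O9 to C2. At 24% of the stretch of the path in which the bonds change the electronic energy at B3LYP-D3(BJ)/def2-SVP in the gas phase is 21.1 kcal/mol above the complex of the two partners, with O4-C3 at 2.12 Å (bond order 0.18), O9-C2 at 2.30 Å (0.13).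

Next comes the summit. How high is it? The calculation finds a barrier in electronic energy above the complex of the two partners at B3LYP-D3(BJ)/def2-SVP in the gas phase that comes to 28.4 kcal/mol. Right beside it stands a barrier in electronic energy above the complex of the two partners at ωB97M-V/def2-TZVP//B3LYP-D3(BJ)/def2-SVP in the gas phase that comes to 31.5 kcal/mol.

And where on the path is that summit? The transition state comes at 48% of the stretch of the path in which the bonds change, and judged by how far the bond changes have come, the transition state is central.

What about the two new bonds, each taken on its own? O4-C3 reaches half of its change at 49% of the stretch of the path in which the bonds change, and O9-C2 reaches half of its change at 58% of that stretch. What does the whole stretch look like? Along the path the bonds change in one stage.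

Walk on now towards the product end, and look again at the same two contacts, which belong to the ring of the product. At 97% of the stretch of the path in which the bonds change the electronic energy at B3LYP-D3(BJ)/def2-SVP in the gas phase is 6.8 kcal/mol below the complex of the two partners, with O4-C3 at 1.40 Å (bond order 1.01), O9-C2 at 1.52 Å (0.90).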